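`O=[S:9]1(=O)[CH2:1][C:6](C(F)F)=[CH:8][C@H:7]1c1ccccc1>>O=[S:9]=O.FC(F)[C:6](=[CH2:1])/[CH:8]=[CH:7]\c1ccccc1`

`O=[S:9]1(=O)[CH2:1][C:6](C(F)(F)F)=[CH:8][C@H:7]1c1ccccc1>>O=[S:9]=O.FC(F)(F)[C:6](=[CH2:1])/[CH:8]=[CH:7]\c1ccccc1`

Each of the two reactions drawn here, read from left to right, is a cheletropic loss of sulfur dioxide from a 3-sulfolene to a diene.

In the difluoromethyl member and the trifluoromethyl member alike, the reactant is a five-membered cyclic sulfone with one carbon-carbon double bond in the ring. S9 bears two oxygen atoms and is bonded to the methylene carbon C1 and to C7, a stereocentre that carries a hydrogen and a phenyl group. The ring runs on from C1 through C6 to C8, with the double bond between C6 and C8, and C8 is bonded to C7. Both reactions break the same two bonds, C1-S9 and C7-S9. No bond forms between atoms that were unbonded in the reactant. Within the carbon chain, C1-C6 rises to a double bond, C8-C7 rises to a double bond and C6-C8 drops to a single bond. The one group that is changed stands on C6: a difluoromethyl group in the difluoromethyl member, a trifluoromethyl group in the trifluoromethyl member. C6 belongs to neither breaking bond, and it is bonded directly to C1, one end of C1-S9. S9 leaves with its two oxygen atoms as sulfur dioxide. The other product is an open-chain diene in which C1 is a terminal methylene carbon, C6 carries the changed group and C7 carries the phenyl group.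

Each structure is the one optimised at B3LYP-D3(BJ)/def2-SVP, whatever the level of its energy; the two barriers have one kind of zero: the reactant at its lowest located minimum; at 1.0 kcal/mol or less a gap counts as too close to call; all barriers here are electronic energies in the gas phase. For the difluoromethyl member the barrier at B3LYP-D3(BJ)/def2-SVP is 19.0 kcal/mol, for the trifluoromethyl member it is 20.1 kcal/mol; the difluoromethyl member's is the lower by 1.1 kcal/mol. The barriers at B3LYP-D3(BJ)/def2-TZVP are 24.5 kcal/mol for the difluoromethyl member and 25.4 kcal/mol for the trifluoromethyl member, a gap of 0.9 kcal/mol: too close to call. Going from B3LYP-D3(BJ)/def2-SVP to B3LYP-D3(BJ)/def2-TZVP, the barrier of the difluoromethyl member moves by +5.5 kcal/mol, that of the trifluoromethyl member by +5.3 kcal/mol; with its sign, as the trifluoromethyl member's barrier less the difluoromethyl member's, the gap reads +1.1 kcal/mol and then +0.9 kcal/mol: a move of 0.2 kcal/mol. Among 397 counted pairs that 293 reactions of the class form, 5.1 kcal/mol is the median size of a barrier's move and 0.5 kcal/mol that of a gap's; eight of ten gaps move by 1.2 kcal/mol or less; of the 225 pairs whose gap is called at B3LYP-D3(BJ)/def2-SVP, the order is kept at B3LYP-D3(BJ)/def2-TZVP by 183, turned round by none and too close to call for 42; this pair is one of those counted. Where a further pair of the class comes in, the gap at B3LYP-D3(BJ)/def2-SVP carries over to B3LYP-D3(BJ)/def2-TZVP as it is, within 1.2 kcal/mol in eight cases of ten; a single barrier is another matter: its median move, 5.1 kcal/mol, is at least twice the gap's, 0.5 kcal/mol; none of these numbers says how accurate either level is. Here the gap moves by 0.2 kcal/mol and so lies within the 1.2 kcal/mol that eight of ten keep; the order of the two is called at B3LYP-D3(BJ)/def2-SVP and too close to call at B3LYP-D3(BJ)/def2-TZVP.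

How often such an estimate holds was counted on some computed cases of the class; for further cases it may hold less often.

On the same geometries the more reliable ωB97M-V/def2-TZVP gives barriers of 34.4 kcal/mol for the difluoromethyl member and 35.4 kcal/mol for the trifluoromethyl member.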